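Groups on the reacting atoms, read straight off the drawing: `C[CH:9]=[N+:8]=[N-:1].c1cncc(C[C:3]#[CH:5])c1>>C[C@@H:9]1[N:8]=[N:1][CH:5]=[C:3]1Cc1cccnc1`. The left-hand molecule is diazoethane. Its carbon end, C9, carries a methyl group and one hydrogen; N8 is the central nitrogen with the formal plus charge, and N1 is the terminal nitrogen with the formal minus charge. The right-hand molecule is a terminal alkyne. C5 is the alkyne end and bears only a hydrogen. C3 is the inner alkyne carbon and bears a methylene group, and that methylene leads to a pyridine ring, attached at a ring position two bonds away from the ring nitrogen. Now the changes. Two bonds form: C9-C3 joins the carbon end of the diazo unit to the substituted alkyne carbon, and N1-C5 joins the terminal nitrogen to the alkyne end. C9-N8 drops to a single bond, and C3-C5 drops to a double bond. The product has a new ring of five atoms. In it C9 is a saturated stereocentre, and the formal charges on N8 and N1 are gone.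

For this reaction's class there is a card (the numbers of one class's reactions, counted together), made from 44 reactions that we computed ourselves; as drawn, each is a 1,3-dipolar cycloaddition of a diazo compound to an alkyne; these reactions all pair a diazo compound with a terminal alkyne; where a reaction has more than one path, the card counts the one that bonds the substituted carbon of the alkyne to the carbon end of the dipole. The level is ωB97M-V/def2-TZVP//B3LYP-D3(BJ)/def2-SVP in the gas phase, the energies are electronic, and a barrier counts from the separated molecules. The card's barriers: median 15.3 kcal/mol; eight in ten from 12.3 kcal/mol to 18.8 kcal/mol. Tried on its own members, each left out in turn, the median of the others misses the calculated barrier by 2.6 kcal/mol on the mean; 55% of these estimates lie within two kcal/mol. This reaction's own estimate, made without it, is 15.6 kcal/mol. Computed, this reaction's barrier comes to 13.7 kcal/mol. This reaction's barrier falls inside the span of eight of ten of the card's barriers. The estimate missed by 1.9 kcal/mol, too high; that is smaller than the card's mean error of 2.6 kcal/mol. At the saddle point, C9-C3 spans 2.24 Å to 2.34 Å over the card's middle eight tenths, is estimated at 2.27 Å and calculated at 2.27 Å; N1-C5 spans 2.12 Å to 2.33 Å over the card's middle eight tenths, is estimated at 2.30 Å and calculated at 2.31 Å.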